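`O[O-:5].[CH3:9][CH2:7][F:8]`

As drawn, the reacting oxygen O5 of `[O-:5]O` carries the formal negative charge and is bonded to a hydroxyl oxygen. In `[CH3:9][CH2:7][F:8]`, C9 is a methyl carbon that bears H9, and its neighbour C7 is a methylene carbon that bears F8; neither carbon carries any further group. In the step O5-H9 forms, H9-C9 breaks, C7-F8 breaks and C9-C7 rises to a double bond, giving `OO`, `C=C` and `[F-]`; the transition state has the anti shape.

The forecaster reasoned that an alkyl fluoride with no group to acidify H9 should give up that hydrogen only at a cost. It thought that fluoride would be a poor leaving group because the bond to carbon is strong and the charge must settle on a small atom. The forecaster judged the base to be of middling strength, and it expected a polar medium to stabilise the anionic reactant better than the saddle point. For the reaction energy, the forecaster argued that the exchange of bonds alone would come close to balance, and that the medium should stabilise the compact fluoride better than the starting anion, so that the step would release some energy.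

For the energies that follow, the level is ωB97M-V/def2-TZVP//B3LYP-D3(BJ)/ma-def2-SVP (no p functions on hydrogen) in a conductor-like polarizable continuum model of acetonitrile and the energies are given in electronic energy, unless something else is named; a barrier is counted from the separated molecules; the geometries were optimised in that medium too. The saddle point then stands at a barrier of 17.7 kcal/mol in electronic energy above the separated molecules at ωB97M-V/def2-TZVP//B3LYP-D3(BJ)/ma-def2-SVP (no p functions on hydrogen) in a conductor-like polarizable continuum model of acetonitrile. On the height of the climb, the blind forecast of 30.0 kcal/mol for the barrier in electronic energy above the separated molecules at ωB97M-V/def2-TZVP//B3LYP-D3(BJ)/ma-def2-SVP (no p functions on hydrogen) in a conductor-like polarizable continuum model of acetonitrile lies 12.3 kcal/mol over the calculated value. The two sides of the step are separated by a reaction energy of 2.1 kcal/mol in electronic energy between the separate, relaxed molecules of the two sides at ωB97M-V/def2-TZVP//B3LYP-D3(BJ)/ma-def2-SVP (no p functions on hydrogen) in a conductor-like polarizable continuum model of acetonitrile. The blind forecast of -6.0 kcal/mol for the reaction energy in electronic energy between the separate, relaxed molecules of the two sides at ωB97M-V/def2-TZVP//B3LYP-D3(BJ)/ma-def2-SVP (no p functions on hydrogen) in a conductor-like polarizable continuum model of acetonitrile lies 8.1 kcal/mol under the calculated value.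

The same saddle point can be quoted in other kinds of energy. With the zero-point term, going from electronic energy to electronic energy with zero-point energy at B3LYP-D3(BJ)/ma-def2-SVP (no p functions on hydrogen) in a conductor-like polarizable continuum model of acetonitrile lowers the barrier, counted from the separated molecules, by 2.8 kcal/mol. The enthalpy of activation is the difference in enthalpy between the saddle point and the starting molecules, that is, the electronic difference with zero-point and thermal terms added. For this step the result is a barrier of 14.8 kcal/mol in enthalpy above the separated molecules at ωB97M-V/def2-TZVP//B3LYP-D3(BJ)/ma-def2-SVP (no p functions on hydrogen) in a conductor-like polarizable continuum model of acetonitrile. The harmonic free energy yields a barrier of 23.8 kcal/mol in free energy (harmonic, 1 atm) above the separated molecules at ωB97M-V/def2-TZVP//B3LYP-D3(BJ)/ma-def2-SVP (no p functions on hydrogen) in a conductor-like polarizable continuum model of acetonitrile. With the other treatment of the low modes one has a barrier of 24.5 kcal/mol in free energy (low modes after Grimme, 1 atm) above the separated molecules at ωB97M-V/def2-TZVP//B3LYP-D3(BJ)/ma-def2-SVP (no p functions on hydrogen) in a conductor-like polarizable continuum model of acetonitrile. A change of standard state leaves a barrier of 22.7 kcal/mol in free energy (low modes after Grimme, 1 M) above the separated molecules at ωB97M-V/def2-TZVP//B3LYP-D3(BJ)/ma-def2-SVP (no p functions on hydrogen) in a conductor-like polarizable continuum model of acetonitrile.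

As for the level of theory, keeping the structures of the saddle point and of the minima on both sides as B3LYP-D3(BJ)/ma-def2-SVP (no p functions on hydrogen) gave them, the barrier in electronic energy above the separated molecules in a conductor-like polarizable continuum model of acetonitrile is 20.0 kcal/mol at B3LYP-D3(BJ)/ma-def2-SVP (no p functions on hydrogen), 15.0 kcal/mol at B3LYP-D3(BJ)/def2-TZVP, 19.3 kcal/mol at M06-2X/def2-TZVP, 14.9 kcal/mol at PBE0-D3(BJ)/def2-TZVP and 17.7 kcal/mol at ωB97M-V/def2-TZVP. The medium comes in as well: going from the gas phase to a conductor-like polarizable continuum model of dichloromethane at B3LYP-D3(BJ)/ma-def2-SVP (no p functions on hydrogen), both on the geometries optimised in a conductor-like polarizable continuum model of acetonitrile, in electronic energy, raises the barrier, counted from the separated molecules, by 21.2 kcal/mol. For the medium of the geometries, going from the gas phase to a conductor-like polarizable continuum model of acetonitrile at B3LYP-D3(BJ)/ma-def2-SVP (no p functions on hydrogen), both on the geometries optimised in a conductor-like polarizable continuum model of acetonitrile, in electronic energy, raises the barrier, counted from the separated molecules, by 23.2 kcal/mol. Finally, going from the gas phase to a conductor-like polarizable continuum model of water at B3LYP-D3(BJ)/ma-def2-SVP (no p functions on hydrogen), both on the geometries optimised in a conductor-like polarizable continuum model of acetonitrile, in electronic energy, raises the barrier, counted from the separated molecules, by 23.6 kcal/mol.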